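Notes to self on one rearrangement that goes by four names. The skeleton is always the same: `CCC(=O)[C@H:6]([CH:7]=[CH2:5])[O:3][C:9](OC)=[CH2:2]`, or `[CH2:5]=[CH:7][C@@H:6]([O:3][C:9](=[CH2:2])OC)C(=O)CC`, its mirror image at C6. The boat E-alkene and chair Z-alkene paths start from the first drawing, the boat Z-alkene and chair E-alkene paths from the second, but the choice between these mirror images is arbitrary: either enantiomer can take any of the paths. C9 carries a methoxy group and becomes the carbon of the ester group, while C6 stays bonded to the ketone carbon.

The bond changes are the same on all four paths. C2-C5 forms and O3-C6 breaks. C9-O3 rises to a double bond, and so does C6-C7. C2-C9 drops to a single bond, and so does C7-C5. At the transition state the reacting atoms form a ring of six atoms. What differs is the name: that ring is a boat on two paths and a chair on the other two, and the product is `CCC(=O)/C=C/CCC(=O)OC` on the two E-alkene paths and `CCC(=O)/C=C\CCC(=O)OC` on the two Z-alkene paths.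

Open questions for later me: how far have the changing bonds come at each transition state, how high is each barrier, and what goes along with the barrier?

Bonds come first, with the convention noted once: the bond orders are of Wiberg's kind, in the IAO basis and the charges are IAO charges, at B3LYP-D3(BJ)/def2-SVP. On the boat side, on average the two forming and breaking bonds stand at 33% of their change in bond order at the transition state of the boat E-alkene path, and on average the two forming and breaking bonds stand at 33% of their change in bond order at the transition state of the boat Z-alkene path. On the chair side, on average the two forming and breaking bonds stand at 33% of their change in bond order at the transition state of the chair E-alkene path, and on average the two forming and breaking bonds stand at 32% of their change in bond order at the transition state of the chair Z-alkene path.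

Now the heights, and again the convention: barriers are counted from the reactant at its lowest located minimum; unless something else is named they are given in electronic energy, in the gas phase, at ωB97M-V/def2-TZVP//B3LYP-D3(BJ)/def2-SVP. The boat side has a barrier on the boat E-alkene path of 26.0 kcal/mol in electronic energy above the reactant at its lowest located minimum at ωB97M-V/def2-TZVP//B3LYP-D3(BJ)/def2-SVP in the gas phase. Its partner shows a barrier on the boat Z-alkene path of 27.7 kcal/mol in electronic energy above the reactant at its lowest located minimum at ωB97M-V/def2-TZVP//B3LYP-D3(BJ)/def2-SVP in the gas phase. On the chair side the calculation has a barrier on the chair E-alkene path of 24.7 kcal/mol in electronic energy above the reactant at its lowest located minimum at ωB97M-V/def2-TZVP//B3LYP-D3(BJ)/def2-SVP in the gas phase. Its partner comes to a barrier on the chair Z-alkene path of 26.8 kcal/mol in electronic energy above the reactant at its lowest located minimum at ωB97M-V/def2-TZVP//B3LYP-D3(BJ)/def2-SVP in the gas phase.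

Set the two E-alkene paths side by side: the chair E-alkene path is favoured over the boat E-alkene path, of the paths computed. In numbers, from the chair E-alkene path to the boat E-alkene path the barrier in electronic energy above the reactant at its lowest located minimum at ωB97M-V/def2-TZVP//B3LYP-D3(BJ)/def2-SVP in the gas phase goes up by 1.3 kcal/mol, from 24.7 kcal/mol to 26.0 kcal/mol. Warning to myself: only part of the levels tried name this same winner, and the verdict here stands at ωB97M-V/def2-TZVP. Now the two Z-alkene paths: the barrier in electronic energy above the reactant at its lowest located minimum at ωB97M-V/def2-TZVP//B3LYP-D3(BJ)/def2-SVP in the gas phase on the chair Z-alkene path, 26.8 kcal/mol, and that on the boat Z-alkene path, 27.7 kcal/mol, are about the same. Across all four, the lowest barrier in electronic energy above the reactant at its lowest located minimum at ωB97M-V/def2-TZVP//B3LYP-D3(BJ)/def2-SVP in the gas phase in the series is 24.7 kcal/mol, on the chair E-alkene path.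

Where do the transition states stand along the path? The transition state is early in all four paths. How evenly do the two bonds change? In rising order of the synchronicity at the transition state: the boat E-alkene path, 0.50, and the boat Z-alkene path, 0.50, about the same; the chair E-alkene path, 0.58, and the chair Z-alkene path, 0.62, about the same. Which of the two has come further? O3-C6 is further along than C2-C5 at the transition state of the boat E-alkene path, and at the transition state of the boat Z-alkene path, C2-C5 is less advanced than O3-C6. For the chair paths, at the transition state of the chair E-alkene path, C2-C5 is less advanced than O3-C6, and at the transition state of the chair Z-alkene path, C2-C5 is less advanced than O3-C6.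

The E-alkene pair once more, now at the geometry's own level: the chair member has a barrier on the chair E-alkene path of 18.8 kcal/mol in electronic energy above the reactant at its lowest located minimum at B3LYP-D3(BJ)/def2-SVP in the gas phase. Its boat partner has a barrier on the boat E-alkene path of 18.5 kcal/mol in electronic energy above the reactant at its lowest located minimum at B3LYP-D3(BJ)/def2-SVP in the gas phase.

Turning to the products, in rising order of the reaction energy in electronic energy between the separate, relaxed molecules of the two sides at ωB97M-V/def2-TZVP//B3LYP-D3(BJ)/def2-SVP in the gas phase: the boat E-alkene path, -38.2 kcal/mol, and the chair E-alkene path, -38.2 kcal/mol, about the same; the boat Z-alkene path, -36.9 kcal/mol, and the chair Z-alkene path, -36.9 kcal/mol, about the same. Does the reaction energy go along with the barrier here?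

Among the four paths, in every pair that differs in both, the lower barrier in electronic energy above the reactant at its lowest located minimum at ωB97M-V/def2-TZVP//B3LYP-D3(BJ)/def2-SVP in the gas phase goes with the lower reaction energy between the separate, relaxed molecules of the two sides; in one further pair the barrier differs though the reaction energy does not.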